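`COC(=O)C[C:7]([C:6](C)=[CH2:8])=[N+:2]=[N-:5]`

I start with what is drawn. C7 carries the diazo unit: it is double-bonded to N2, and N2 is double-bonded to the terminal N5. N2 bears the formal plus charge and N5 the formal minus charge. C7 has two further neighbours. One is a methylene carbon that carries the methyl ester group. The other is C6, which bears a methyl group and is double-bonded to the terminal methylene carbon C8. Here is the reaction as drawn: `COC(=O)C[C:7]([C:6](C)=[CH2:8])=[N+:2]=[N-:5]>>COC(=O)C[C:7]1=[C:6](C)[CH2:8][N:5]=[N:2]1`.

Now I read the right side of the arrow. The product is drawn with a five-membered ring. Its members are C7, C6, C8, N5 and N2. The methyl group stays on C6, and the ester arm stays on C7. C8 is now a methylene carbon joined to C6 and N5. N2 is joined to C7 and N5, and the formal charges are gone. I commit to the bookkeeping. C8-N5 forms, and it is the one new bond. C6-C7 rises to a double bond. C8-C6 drops to a single bond, and so does C7-N2.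

As drawn, from left to right, this step is a 1,5-electrocyclisation of a vinyldiazo compound to a 3H-pyrazole.

I want energies and bond orders next, so I fix the terms. Energies are given in electronic energy at B3LYP-D3(BJ)/def2-SVP in the gas phase, unless something else is named, and a barrier is counted from the minimum at the reactant end of the path. By bond order is meant the Wiberg bond order in the IAO basis, by charge the IAO charge.

The bond to look at now is C8-N5. Where does the transition state lie? The transition state is reached at 40% of the stretch of the path in which the bonds change. I look at C8 and N5 at that saddle point. 40% of the way along the stretch of the path in which the bonds change the electronic energy at B3LYP-D3(BJ)/def2-SVP in the gas phase lies 22.6 kcal/mol above the minimum at the reactant end of the path; C8-N5 measures 2.22 Å (bond order 0.44).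

How high is the climb? It comes out as a barrier of 22.6 kcal/mol at B3LYP-D3(BJ)/def2-SVP in the gas phase, in electronic energy, above the minimum at the reactant end of the path. Beside it stands a barrier of 23.4 kcal/mol at ωB97M-V/def2-TZVP//B3LYP-D3(BJ)/def2-SVP in the gas phase, in electronic energy, above the minimum at the reactant end of the path.

How far has the bond change come at the transition state? Judged by how far the bond change has come at the transition state, 38% (under 40% early, over 60% late), the transition state is early; the per cent of the stretch says where it lies on the way, which is another measure. The path runs in one stage.

Where does C8-N5 pass the middle of its change? C8-N5 reaches half of its change at 49% of the stretch of the path in which the bonds change.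

I stay with C8 and N5 and move on along the path. 77% of the way along the stretch of the path in which the bonds change the electronic energy at B3LYP-D3(BJ)/def2-SVP in the gas phase lies 8.2 kcal/mol above the minimum at the reactant end of the path; C8-N5 measures 1.83 Å (bond order 0.83). The path goes on beyond the point at 77% of that stretch: the energy there is still 19.8 kcal/mol above the minimum at the product end of the path. For the whole step the calculation gives a reaction energy of -11.6 kcal/mol at B3LYP-D3(BJ)/def2-SVP in the gas phase, in electronic energy, between the minima at the two ends of the path.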